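The ring in which the bonds change holds six reacting atoms at the saddle point of the step `C[N+:1]([B-:2](F)(F)[CH2:7][C:5](c1cccc(C#N)c1)=[CH2:9])=[CH2:3]>>C[N:1]([B:2](F)F)[CH2:3][CH2:9][C:5](c1cccc(C#N)c1)=[CH2:7]`: C3, N1, B2, C7, C5 and C9, in that order around the ring. As drawn, from left to right, this step is a transfer of the allyl group from boron to the imine carbon within the adduct of an allylborane with an imine, over a ring of six, giving an aminoborane.

On the left, N1 carries a methyl group and a double bond to the methylene carbon C3, and it bears the formal positive charge. B2 carries two fluorines and the formal negative charge, and it is bonded to N1 and to C7. C7 is a methylene group joined to C5, and C5 holds an aryl ring with a cyano group as well as a double bond to the methylene end C9. Read across the arrow, one new bond forms, C9-C3, and one bond breaks, C7-B2. C5-C7 rises to a double bond, while C9-C5 and N1-C3 each drop to a single bond. On the right, both formal charges are gone, boron has three neighbours, and the aryl ring with its cyano group remains on C5.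

The saddle point and the minima on both sides were optimised at B3LYP-D3(BJ)/def2-SVP in gas phase, and each further level is a single point on those geometries. How high is the barrier to this transfer, how much energy does the step release, and what does each further level do to these numbers? Unless something else is named, barriers are counted from the reactant at its lowest located minimum and given in electronic energy, in the gas phase, at B3LYP-D3(BJ)/def2-SVP.

Two of the further levels share one functional and differ in basis set. Set against B3LYP-D3(BJ)/def2-SVP, M06-2X/6-311+G(d,p)//B3LYP-D3(BJ)/def2-SVP raises the barrier, counted from the reactant at its lowest located minimum, by 3.5 kcal/mol; both barriers are in electronic energy in the gas phase. With the second basis set, set against B3LYP-D3(BJ)/def2-SVP, M06-2X/def2-TZVP//B3LYP-D3(BJ)/def2-SVP raises the barrier, counted from the reactant at its lowest located minimum, by 3.3 kcal/mol; both barriers are in electronic energy in the gas phase. Another functional and basis set come next: set against B3LYP-D3(BJ)/def2-SVP, PBE0-D3(BJ)/def2-TZVP//B3LYP-D3(BJ)/def2-SVP lowers the barrier, counted from the reactant at its lowest located minimum, by 1.2 kcal/mol; both barriers are in electronic energy in the gas phase.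

Now the barriers themselves. The starting point is a barrier that comes to 4.7 kcal/mol above the reactant at its lowest located minimum, in electronic energy at B3LYP-D3(BJ)/def2-SVP in the gas phase. The first single point in the series carries a barrier that comes to 8.2 kcal/mol above the reactant at its lowest located minimum, in electronic energy at M06-2X/6-311+G(d,p)//B3LYP-D3(BJ)/def2-SVP in the gas phase. The second shows a barrier that comes to 8.0 kcal/mol above the reactant at its lowest located minimum, in electronic energy at M06-2X/def2-TZVP//B3LYP-D3(BJ)/def2-SVP in the gas phase. The third gives a barrier that comes to 3.5 kcal/mol above the reactant at its lowest located minimum, in electronic energy at PBE0-D3(BJ)/def2-TZVP//B3LYP-D3(BJ)/def2-SVP in the gas phase. The remaining single point carries a barrier that comes to 3.7 kcal/mol above the reactant at its lowest located minimum, in electronic energy at B3LYP/6-31G(d)//B3LYP-D3(BJ)/def2-SVP in the gas phase.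

The energy of the whole step comes in the same order. The geometry's own level assigns it a -24.0 kcal/mol reaction energy between the reactant and the product, each at its lowest located minimum, in electronic energy at B3LYP-D3(BJ)/def2-SVP in the gas phase. The first single point shows a -22.7 kcal/mol reaction energy between the reactant and the product, each at its lowest located minimum, in electronic energy at M06-2X/6-311+G(d,p)//B3LYP-D3(BJ)/def2-SVP in the gas phase. The second gives a -24.0 kcal/mol reaction energy between the reactant and the product, each at its lowest located minimum, in electronic energy at M06-2X/def2-TZVP//B3LYP-D3(BJ)/def2-SVP in the gas phase. The third carries a -24.8 kcal/mol reaction energy between the reactant and the product, each at its lowest located minimum, in electronic energy at PBE0-D3(BJ)/def2-TZVP//B3LYP-D3(BJ)/def2-SVP in the gas phase. The remaining single point closes the series with a -23.6 kcal/mol reaction energy between the reactant and the product, each at its lowest located minimum, in electronic energy at B3LYP/6-31G(d)//B3LYP-D3(BJ)/def2-SVP in the gas phase.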